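`C[C:3](=[O:7])[C@H:5](C(F)(F)F)[SiH:1](C)C`

C5 is the atom to look at. In `C[C:3](=[O:7])[C@@H:5]([SiH:1](C)C)C(F)(F)F` it carries one hydrogen, a trifluoromethyl group, a silicon bearing two methyl groups and a hydrogen, and the carbonyl carbon C3. In `C[C:3](=[O:7])[C@H:5](c1ccccn1)[SiH:1](C)C` a 2-pyridyl group stands on C5 in place of the trifluoromethyl group, and every other atom is the same. C3 also bears a methyl group and is doubly bonded to O7, so Si1, C5, C3 and O7 form a chain with silicon at one end and oxygen at the other.

What happens along that chain? The step for the trifluoromethyl member is `C[C:3](=[O:7])[C@H:5](C(F)(F)F)[SiH:1](C)C>>C/[C:3]([O:7][SiH:1](C)C)=[CH:5]\C(F)(F)F`, and the step for the 2-pyridyl member is `C[C:3](=[O:7])[C@H:5](c1ccccn1)[SiH:1](C)C>>C/[C:3]([O:7][SiH:1](C)C)=[CH:5]\c1ccccn1`. Si1-O7 forms and Si1-C5 breaks, while C5-C3 rises to a double bond and C3-O7 drops to a single bond. The varied group stands directly on an atom that loses a bond.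

What should that group do to the barrier? From the structures one would expect the group on C5 to decide it. The forecaster reasoned that negative charge would accumulate on C5 as the silicon left it. The forecaster thought the trifluoromethyl group would stabilize that charge through its inductive pull alone. The 2-pyridyl ring was expected to spread the charge into its pi system and to conjugate with the emerging C5-C3 double bond. The forecaster also pictured the ring nitrogen lending the migrating silicon a weak donor interaction. The forecaster expected the 2-pyridyl member to have the lower barrier, and the forecaster guessed a size for the gap by which it would lie below the other.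

What follows is electronic energy at ωB97M-V/def2-TZVP on geometries from B3LYP-D3(BJ)/def2-SVP in the gas phase wherever nothing else is named, with each barrier counted from the reactant at its lowest located minimum. The blind forecast that the 2-pyridyl member would have the lower barrier holds: the barrier in electronic energy above the reactant at its lowest located minimum at ωB97M-V/def2-TZVP//B3LYP-D3(BJ)/def2-SVP in the gas phase for the 2-pyridyl member, 25.1 kcal/mol, is lower than that for the trifluoromethyl member, 27.1 kcal/mol. As for the size of the gap, the blind forecast of 4.0 kcal/mol for the gap by which the 2-pyridyl member would lie below the other, both barriers taken in electronic energy above the reactant at its lowest located minimum at ωB97M-V/def2-TZVP//B3LYP-D3(BJ)/def2-SVP in the gas phase, came out 2.0 kcal/mol too large, which counts as a hit. With the trifluoromethyl group on C5 in place of the 2-pyridyl group, the barrier in electronic energy above the reactant at its lowest located minimum at ωB97M-V/def2-TZVP//B3LYP-D3(BJ)/def2-SVP in the gas phase of the trifluoromethyl member lies 2.0 kcal/mol above that of the 2-pyridyl member.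

What do the two saddle points look like? The varied group stands on C5, and the bond to ask about there is Si1-C5, then Si1-O7 at the other end of the chain. By bond order is meant the Wiberg bond order in the IAO basis, at B3LYP-D3(BJ)/def2-SVP. Measured at both saddle points, the two members are about the same in the Si1-O7 distance, the Si1-C5 distance, the share of its change in bond order that Si1-O7 has made and the share of its change in bond order that Si1-C5 has made, all at the transition state.

Where does each saddle point sit on the way from reactant to product? In the calculation, the transition state is central in both members.

And where does the step end, in `C/C(=C\C(F)(F)F)O[SiH](C)C` and in `C/C(=C\c1ccccn1)O[SiH](C)C`? The reaction energy in electronic energy between the separate, relaxed molecules of the two sides at ωB97M-V/def2-TZVP//B3LYP-D3(BJ)/def2-SVP in the gas phase for the 2-pyridyl member, -9.3 kcal/mol, and that for the trifluoromethyl member, -9.4 kcal/mol, are about the same.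

And the two barriers from the method behind the geometries? The barrier in electronic energy above the reactant at its lowest located minimum at B3LYP-D3(BJ)/def2-SVP in the gas phase for the trifluoromethyl member, 29.6 kcal/mol, is higher than that for the 2-pyridyl member, 27.0 kcal/mol.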